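The ring of atoms in which the bonds change belongs to the step `O=[N+]([O-])/[CH:8]=[CH:6]/[CH:4]=[CH2:3].C[C:2](C=O)=[CH2:7]>>C[C@@:2]1(C=O)[C@H:8]([N+](=O)[O-])[CH:6]=[CH:4][CH2:3][CH2:7]1`. At its saddle point C3, C4, C6, C8, C2 and C7 form a ring of six atoms. The left-hand molecule is an open chain of four carbons, C3, C4, C6 and C8, with the double bonds C3-C4 and C6-C8 and a nitro group on C8. Its partner carries a methyl group and a formyl group on C2, and C2 is joined by a double bond to the methylene end C7. Two new bonds, C3-C7 and C8-C2, close the ring of the product, which has six members. C3-C4, C6-C8 and C7-C2 each drop to a single bond, and C4-C6 rises to a double bond. The step drawn here, read from left to right, is a Diels-Alder reaction. Its transition state is endo and s-cis: the formyl group points towards the diene's two inner carbons, and the oxygen of that carbonyl group lies on the same side of its bond to C2 as the double bond C7-C2.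

The saddle point and the minima on both sides were optimised at B3LYP-D3(BJ)/def2-SVP in the gas phase, and each of the three other levels discussed here is a single point on those geometries. How high is the barrier of this step? How far does its number differ when the level changes and the geometries stay as they are? And what reaction energy does each level give? Unless something else is named, barriers are counted from the separated molecules and given in electronic energy, in the gas phase, at B3LYP-D3(BJ)/def2-SVP.

The first single point keeps the functional of the geometries and changes the basis set. From B3LYP-D3(BJ)/def2-SVP to B3LYP-D3(BJ)/6-31G(d)//B3LYP-D3(BJ)/def2-SVP the barrier, counted from the separated molecules, moves by 0.1 kcal/mol: the two values count as about the same; both barriers are in electronic energy in the gas phase. The second single point stands on that same basis set. From B3LYP-D3(BJ)/def2-SVP to B3LYP/6-31G(d)//B3LYP-D3(BJ)/def2-SVP the barrier, counted from the separated molecules, rises by 10.9 kcal/mol; both barriers are in electronic energy in the gas phase. The third has a functional and a basis set of its own. From B3LYP-D3(BJ)/def2-SVP to M06-2X/def2-TZVP//B3LYP-D3(BJ)/def2-SVP the barrier, counted from the separated molecules, rises by 7.3 kcal/mol; both barriers are in electronic energy in the gas phase.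

Now the barriers themselves, beginning at the level of the geometries. For this saddle point the calculation gives a 9.1 kcal/mol barrier at B3LYP-D3(BJ)/def2-SVP in the gas phase, in electronic energy, above the separated molecules. Next in the series comes a 9.0 kcal/mol barrier at B3LYP-D3(BJ)/6-31G(d)//B3LYP-D3(BJ)/def2-SVP in the gas phase, in electronic energy, above the separated molecules. The second single point yields a 20.0 kcal/mol barrier at B3LYP/6-31G(d)//B3LYP-D3(BJ)/def2-SVP in the gas phase, in electronic energy, above the separated molecules. The third single point closes the series with a 16.4 kcal/mol barrier at M06-2X/def2-TZVP//B3LYP-D3(BJ)/def2-SVP in the gas phase, in electronic energy, above the separated molecules.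

Now the reaction energies, in the same order of levels. For the step as drawn, the computed value begins with a reaction energy of -39.8 kcal/mol at B3LYP-D3(BJ)/def2-SVP in the gas phase, in electronic energy, between the separate, relaxed molecules of the two sides. Next in the series comes a reaction energy of -38.8 kcal/mol at B3LYP-D3(BJ)/6-31G(d)//B3LYP-D3(BJ)/def2-SVP in the gas phase, in electronic energy, between the separate, relaxed molecules of the two sides. The second single point yields a reaction energy of -28.0 kcal/mol at B3LYP/6-31G(d)//B3LYP-D3(BJ)/def2-SVP in the gas phase, in electronic energy, between the separate, relaxed molecules of the two sides. The third single point closes the series with a reaction energy of -40.0 kcal/mol at M06-2X/def2-TZVP//B3LYP-D3(BJ)/def2-SVP in the gas phase, in electronic energy, between the separate, relaxed molecules of the two sides.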